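First the drawing: `C[CH:3]=[C:9](O)O.N[NH:5][CH:4]=O>>C[C@H:3]([C:9](O)(O)[CH:4]=O)[NH:5]N`.

The forecaster pictured C3, C9, C4 and N5 drawn into one four-membered ring. It reasoned that a sigma bond and a pi bond would have to exchange partners there in a thermally forbidden way. The forecaster argued that the formyl carbonyl should strengthen N5-C4, so that breaking this bond would be costly before C9-C4 could compensate. The forecaster judged that a reaction with no proton shuttle would find little help on the way up. It concluded that all of this would show in the barrier.

What of the individual bonds? The forecaster reasoned that the two hydroxyl groups on C9 would make C3 the nucleophilic end toward N5. The forecaster thought that the amino group on N5 would make that atom resist acting as an acceptor. It assumed that C3-N5 would have to be considerably advanced to push N5-C4 toward cleavage. The forecaster expected N5-C4 to be stretched moderately past its amide length. It concluded that a partly cleaved bond and a still long forming bond should place the transition state centrally between the two ends.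

Does the calculation find a single saddle point, or an intermediate on the way? The path runs in one stage, and the saddle point carries a single imaginary frequency of 574i cm-1.

How high is the climb, and who pays for it? Barriers are counted from the separated molecules; unless something else is named they are given in electronic energy, in the gas phase, at ωB97M-V/def2-TZVP//B3LYP-D3(BJ)/def2-SVP. Partner A is `N[NH:5][CH:4]=O`, which bears C4 and N5, and partner B is `C[CH:3]=[C:9](O)O`, which bears C3 and C9. The electronic distortion energy of partner B at B3LYP-D3(BJ)/def2-SVP in the gas phase, 22.8 kcal/mol, is smaller than that of partner A, 34.4 kcal/mol. Against these two costs stands an electronic interaction energy of -10.6 kcal/mol between the two distorted partners at the transition state at B3LYP-D3(BJ)/def2-SVP in the gas phase. The 34.4 kcal/mol of electronic energy to distort partner A, the 22.8 kcal/mol of electronic energy to distort partner B and the electronic interaction energy of -10.6 kcal/mol between them add up to the barrier of 46.6 kcal/mol in electronic energy above the separated molecules at B3LYP-D3(BJ)/def2-SVP in the gas phase. And what of the barrier at the other levels? Keeping the structures of the saddle point and of the minima on both sides as B3LYP-D3(BJ)/def2-SVP gave them, the barrier in electronic energy above the separated molecules in the gas phase is 46.6 kcal/mol at B3LYP-D3(BJ)/def2-SVP, 52.5 kcal/mol at M06-2X/def2-TZVP and 50.8 kcal/mol at ωB97M-V/def2-TZVP. The blind forecast of 58.0 kcal/mol for the barrier in electronic energy above the separated molecules at ωB97M-V/def2-TZVP//B3LYP-D3(BJ)/def2-SVP in the gas phase was 7.2 kcal/mol too high.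

Where do the atoms stand at the saddle point? The optimised structure has C3-N5 at 2.17 Å at the transition state, on the way to C3-N5 at 1.46 Å at the product end of the path. The blind forecast of 1.98 Å for C3-N5 at the transition state was 0.19 Å too short. The opening bond starts from N5-C4 at 1.34 Å at the reactant end of the path and reaches N5-C4 at 1.52 Å at the transition state. The forecast of 1.75 Å for N5-C4 was 0.23 Å too long. The remaining new bond shows C9-C4 at 1.78 Å, with C9-C4 at 1.54 Å at the product end of the path as its end point.

Which of these motions carries the imaginary mode? C9-C4 makes up 57% of the stretching of the three forming and breaking bonds in the imaginary mode; C3-N5 makes up 39% of the stretching of the three forming and breaking bonds in the imaginary mode; N5-C4 makes up 4% of the stretching of the three forming and breaking bonds in the imaginary mode.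

What remains to be known is where the electrons have gone; by bond order is meant the Wiberg bond order in the IAO basis, by charge the IAO charge, at B3LYP-D3(BJ)/def2-SVP. Which frontier orbitals lie closest across the two partners? The gap from the HOMO of partner B to the LUMO of partner A at B3LYP-D3(BJ)/def2-SVP, 6.4 eV, is smaller than the gap from the HOMO of partner A to the LUMO of partner B at B3LYP-D3(BJ)/def2-SVP, 8.2 eV. And which way does charge travel? Partner B has given up 0.25 e of charge at the transition state, and partner A has taken up 0.25 e of charge at the transition state. On the carbon that meets N5, the calculation has C3 with a charge of -0.28 e at the reactant end of the path and C3 with a charge of 0.06 e at the transition state.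

How far has each bond come? The bond order of C3-N5 at the transition state, 0.30, is smaller than that of C9-C4, 0.58. In terms of progress, C9-C4 has made 64% of its change in bond order at the transition state, while C3-N5 has made 30% of its change in bond order. N5-C4 has made 37% of its change in bond order, and on average the three forming and breaking bonds stand at 44% of their change in bond order. The blind forecast that the transition state would be central holds: the saddle point is central.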